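Groups beside the axis come before anything else for me, and I keep the labels in front of me as I read. I take `c1c(c[c:2]([c:7](-[c:6]2[n:1]c(CC)c(n[c:4]2CC)NC(CC)CC)[cH:3]1)C(F)(F)[F:5])OC`, case A. A benzene ring meets a pyrazine ring at C7-C6. Next to the axis of case A, C2 bears a trifluoromethyl group, C3 bears a hydrogen, C4 bears a methylene carbon and N1 is bare. The benzene ring also carries a methoxy group, and the pyrazine carries an ethyl group and an amino group with a branched alkyl chain further round. OrbMol v2 (a neural network potential) produced both energies and geometries. I turn to `[c:11]1(-[c:12]2[c:9]([C:8]([F:10])(F)F)ccc[cH:14]2)[c:15](n2c(cccc2)[n:13]1)NC1CCCCC1`, case B. Here a benzene ring meets an imidazole ring at C12-C11, and that imidazole is fused to a pyridine ring. Around C12-C11 of case B, C14 bears a hydrogen, C9 bears a trifluoromethyl group, N13 is bare and C15 bears a nitrogen substituent. A cyclohexyl ring hangs on that amine. Each shows the passage of two joined aromatic rings through one plane. I finish the tour with `F[S@OH9](F)(F)(F)(F)c1ccc2c(c1)c1[c:17]([c:16](-[c:21]3[c:18]([C:23](F)(F)[F:19])n[nH][cH:22]3)[n:20]2)[C@H]2CC[C@@H]1C2`, case C. A pyrazole ring meets a quinoline at C21-C16. Of the four atoms beside the axis of case C, C18 bears a trifluoromethyl group, C22 bears a hydrogen, C17 belongs to a fused ring and N20 is bare. That fused ring is a bridged carbon framework, and a sulfur atom with its fluorine atoms sits out on the benzene part of the quinoline. These molecules differ in more than the groups next to the axis. How do the barriers rank? I walk the paths one at a time, and I watch the ring edges as they meet. I picture the benzene ring of case A swinging about C7-C6. In the flat form of case A C2 lines up with N1, and C3 with C4. The angle between the two ring planes of case A is about 90° in the first minimum, 1° in the transition state and about 70° in the second minimum. Where C2 of case A passes N1, F5···N1 closes to 2.62 Å in the transition structure. Next I swing the benzene ring of case B about C12-C11. At the transition state C9 of case B faces N13 and C14 faces C15. At the transition state the angle between the two ring planes of case B comes to 11°; it is about 65° in the first minimum and about 55° in the second minimum. C8-C9 of case B turns as well on the way. At the saddle point, where C9 of case B meets N13, F10···N13 is down to 2.69 Å. The pyrazole of case C takes its turn about C21-C16. Going through the plane brings C18 of case C past N20 and C22 past C17. The twist about C21-C16 of case C goes from about 35° in the first minimum to 6° in the transition state and to about 45° in the second minimum. The group joined through C23-C18 of case C turns as well. Where C18 of case C passes N20, F19···N20 closes to 2.85 Å in the transition state. The potential was trained to match ωB97M-V/def2-TZVPD. Now I want the energies, and I set them down in drawing order. Barriers start from the first minimum, in gas-phase electronic energy. I write down a 12.6 kcal/mol barrier for case A and a climb of 7.3 kcal/mol to the saddle point for case B. Then I add a 2.0 kcal/mol barrier for case C. One starting conformer of each molecule was followed. Counted from the start, the final form of case A is 1.0 kcal/mol higher. The end of case B lies at 0.4 kcal/mol against the start, which counts as level. The end of case C lies at 0.3 kcal/mol against the start, which counts as level. One saddle point was located per molecule, and more may exist. I line the barriers up and read across them. From the lowest barrier to the highest the order is case C, case B, case A.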